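Which bonds have to be made and which broken in `Br[C:5]([CH:9]=[CH2:6])=[CH2:2].C/[N:7]=[CH:1]/c1ccccc1Cl>>C[N:7]1[CH2:6][CH:9]=[C:5](Br)[CH2:2][C@H:1]1c1ccccc1Cl`? Read from the drawing, two bonds form, C2-C1 and C6-N7. Nothing is drawn as broken outright. C1-N7 drops to a single bond, C2-C5 drops to a single bond, C9-C6 drops to a single bond, and C5-C9 rises to a double bond. The bromine stays on C5, the methyl group stays on N7, and the chlorinated benzene ring stays on C1. The product holds a six-membered ring of N7, C6, C9, C5, C2 and C1.

The step drawn here, read from left to right, is a hetero-Diels-Alder reaction of a diene with a heterodienophile.

What has to be known next is where the structures come from. The saddle point and the minima on both sides were optimised at B3LYP-D3(BJ)/def2-SVP in the gas phase, and every other level named here is a single point on those geometries. At the saddle point the reacting atoms form a ring of six atoms, and its shape is exo. Three questions stay open. How high is the barrier? What lies between the two sides of the step? And what becomes of each number at another level?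

Begin with the level of the geometries. Unless the sentence names something else, read every energy as electronic energy at B3LYP-D3(BJ)/def2-SVP in the gas phase and every barrier as measured from the separated molecules. For the climb, the calculation has a barrier of 12.6 kcal/mol in electronic energy above the separated molecules at B3LYP-D3(BJ)/def2-SVP in the gas phase. The two sides of the step stand at a reaction energy of -32.6 kcal/mol in electronic energy between the separate, relaxed molecules of the two sides at B3LYP-D3(BJ)/def2-SVP in the gas phase.

A sceptic now asks what a single number is worth, and takes the next level. Its single points yield a barrier of 24.2 kcal/mol in electronic energy above the separated molecules at B3LYP/def2-SVP//B3LYP-D3(BJ)/def2-SVP in the gas phase. For the two sides they yield a reaction energy of -22.7 kcal/mol in electronic energy between the separate, relaxed molecules of the two sides at B3LYP/def2-SVP//B3LYP-D3(BJ)/def2-SVP in the gas phase. How large is the shift in the barrier? With B3LYP-D3(BJ)/def2-SVP as the reference, B3LYP/def2-SVP//B3LYP-D3(BJ)/def2-SVP gives a barrier, counted from the separated molecules, that is 11.6 kcal/mol higher, in electronic energy in the gas phase.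

What happens with another basis set? There the single points come to a barrier of 24.6 kcal/mol in electronic energy above the separated molecules at B3LYP/6-31G(d)//B3LYP-D3(BJ)/def2-SVP in the gas phase. The two sides stand at a reaction energy of -21.9 kcal/mol in electronic energy between the separate, relaxed molecules of the two sides at B3LYP/6-31G(d)//B3LYP-D3(BJ)/def2-SVP in the gas phase. And the shift in the barrier at this last level? With B3LYP-D3(BJ)/def2-SVP as the reference, B3LYP/6-31G(d)//B3LYP-D3(BJ)/def2-SVP gives a barrier, counted from the separated molecules, that is 12.0 kcal/mol higher, in electronic energy in the gas phase.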